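Two bonds are at stake in `c12ccoc2c(OCc2c(F)cccc2)[c:4](c(c1OC)C(=O)C)[O-:8].C[CH2:3][Br:1]>>c1cc(c(F)cc1)COc1[c:4]([O:8][CH2:3]C)c(c(c2ccoc21)OC)C(=O)C.[Br-:1]`: O8-C3 forms and C3-Br1 breaks. In the reactants O8 carries the negative charge and is bonded to the ring carbon C4, which stands between a ring carbon with an acetyl group and a ring carbon with a fluorobenzyloxy group. C3 is the methylene carbon of the bromoethane, bonded to a methyl group and to Br1. In the products O8 bears an ethyl group and Br1 is a bromide ion. The change drawn is a displacement of halide from an alkyl halide by an aryloxide. How high does the saddle point between these two sides stand? What number does that height take when the bare electronic energy gives way to free energy, and what number when the zero of the count moves?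

For the energies, counting starts at the isolated molecules, with gas-phase electronic energy, unless noted. Behind both geometries and energies stands OrbMol v2, a neural network potential. The calculation shows a barrier that comes to 7.5 kcal/mol above the isolated molecules, in electronic energy. The barrier belongs to one starting conformer.

The treatment of low modes after Grimme gives each vibration an entropy between that of a harmonic oscillator and that of a free rotor, closer to the rotor the softer the vibration, while zero-point energy and enthalpy stay harmonic. In free energy (298 K and 1 atm, low modes after Grimme), the barrier counted from the separate molecules stands 13.4 kcal/mol higher than in electronic energy. Quoted this way, the step has a barrier that comes to 20.9 kcal/mol above the isolated molecules, in free energy.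

From where is the barrier counted? For two partners there are two zeros to choose from: the molecules apart, or the pair they form. The electronic barrier is 11.4 kcal/mol higher from the partners' complex than from the separated molecules. The step then shows a barrier that comes to 18.9 kcal/mol above the partners' complex, in electronic energy. Beside it stands a barrier that comes to 19.6 kcal/mol above the partners' complex, in free energy. The potential approximates ωB97M-V with def2-TZVPD.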